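`Br[C+]([CH:6]=[CH2:4])[CH:9]=[CH2:5]>>BrC1=[CH:9][CH2:5][CH2:4][CH+:6]1`

`CC(C)(C)[C+]([CH:6]=[CH2:4])[CH:9]=[CH2:5]>>CC(C)(C)C1=[CH:9][CH2:5][CH2:4][CH+:6]1`

One class holds both reactions shown: taken from left to right as drawn, either one is a 4 pi electrocyclic ring closure of a pentadienyl cation.

The single change between the two structures is the group on the central carbon of the chain: a bromine atom in the bromo member, a tert-butyl group in the tert-butyl member. The left-hand side of each reaction is an open chain of five carbons, in the order C4, C6, the central carbon, C9, C5, with the formal positive charge on the central carbon and with C4-C6 and C9-C5 drawn as double bonds. The right-hand side of each is a five-membered ring with the formal positive charge on C6. C4-C5 is the new bond, and it closes the ring. C4-C6 and C9-C5 each drop to a single bond, and a new double bond joins C9 to the central carbon. On each side the group stands on that carbon, the neighbour of C6 and C9.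

The structures of reactants and products were optimised once, at B3LYP-D3(BJ)/def2-SVP, and both levels use them; for both members the reaction energy is taken between the reactant and the product, each at its lowest located minimum, right-hand side less left-hand side; reaction energies are ranked with their signs, the more negative being the lower, and not ranked at 1.0 kcal/mol or less apart; only the level changes; the reaction energies stay electronic and in the gas phase.

The bromo member's reaction energy at M06-2X/def2-TZVP amounts to -14.5 kcal/mol, the tert-butyl member's to -20.3 kcal/mol, so that the tert-butyl member lies 5.8 kcal/mol lower.

For the reaction energy at ωB97M-V/def2-TZVP the calculation returns -16.9 kcal/mol for the bromo member and -22.2 kcal/mol for the tert-butyl member: the tert-butyl member is lower in reaction energy by 5.3 kcal/mol.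

The difference, the tert-butyl member's reaction energy less the bromo member's, is itself a reaction energy: that of a formal exchange, the tert-butyl member's reaction run forwards and the bromo member's run backwards.

Between M06-2X/def2-TZVP and ωB97M-V/def2-TZVP the shifts in reaction energy are -2.4 kcal/mol for the bromo member, -1.9 kcal/mol for the tert-butyl member; with its sign, the difference is -5.8 kcal/mol before and -5.3 kcal/mol after the change, 0.5 kcal/mol apart.

For 44 pairs from 31 reactions of the class, one reaction energy shifts by 2.0 kcal/mol and a pair's difference by 0.3 kcal/mol (median sizes); in eight pairs out of ten the difference changes by 0.9 kcal/mol at most; 40 pairs can be ranked at M06-2X/def2-TZVP, and at ωB97M-V/def2-TZVP the ranking is unchanged in 40, reversed in none and lost, as too close, in none; this pair was itself counted.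

If a further pair from the class is to be judged, carry the difference at M06-2X/def2-TZVP over unchanged; eight times out of ten the difference at ωB97M-V/def2-TZVP lies within 0.9 kcal/mol of that; of the 40 ranked pairs the ranking survives in 40; the 0.3 kcal/mol of a difference compares with 2.0 kcal/mol for a reaction energy on its own: at least double; the counts compare one setting with the other and give no verdict on either level.

In this pair the difference changes by 0.5 kcal/mol, within the rule's 0.9 kcal/mol; the tert-butyl member stays the lower member, at M06-2X/def2-TZVP and at ωB97M-V/def2-TZVP.

How often such an estimate holds was counted on some computed cases of the class; for further cases it may hold less often.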